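`CCO[C@@H:4]1[CH:6]=[CH:3][S:1]1`

The one bond that has to be broken is S1-C4, and no bond has to be made between atoms that are not already joined: `CCO[C@@H:4]1[CH:6]=[CH:3][S:1]1>>CCO/[CH:4]=[CH:6]/[CH:3]=[S:1]`. The step drawn here, read from left to right, is a four-electron ring opening of a 2H-thiete. The reactant, `CCO[C@@H:4]1[CH:6]=[CH:3][S:1]1`, is a four-membered ring of S1, C3, C6 and C4 with a double bond between C3 and C6. C4 is the saturated ring carbon and a stereocentre: it carries the ethoxy group through its oxygen, one hydrogen, and the ring bonds to S1 and C6. Breaking S1-C4 gives the open chain `CCO/[CH:4]=[CH:6]/[CH:3]=[S:1]`. C3-C6 drops to a single bond; C6-C4 rises to a double bond, and S1-C3 rises to a double bond. C4 now bears the ethoxy group on that new alkene, and S1 is a terminal thiocarbonyl sulfur on C3. Electronic energies in the gas phase, barriers from the reactant at its lowest located minimum; both levels on geometries from B3LYP-D3(BJ)/def2-SVP. -0.2 kcal/mol: by so much this step's barrier moves from B3LYP/def2-SVP, 6.9 kcal/mol, to B3LYP-D3(BJ)/def2-SVP, 6.7 kcal/mol. The moves of 106 steps computed alike in its class have the median +0.2 kcal/mol; eight of ten of those steps lie between -0.5 kcal/mol and +0.7 kcal/mol: this step lies inside that span. The class's median move, +0.2 kcal/mol, is slight, and the allowance is what counts; for a next step of this class computed alike, add the class's median to its barrier at B3LYP/def2-SVP and allow 0.7 kcal/mol either way for the barrier at B3LYP-D3(BJ)/def2-SVP: it held in eight of ten or more of these steps. By themselves this step's two barriers differ by 0.2 kcal/mol; after the median is added the sum, 7.1 kcal/mol, stands 0.4 kcal/mol away, within the allowance; here the barrier at B3LYP/def2-SVP taken as it is lies nearer than the sum. None of the 106 steps counted is this step.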